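Begin at the reactant end of the path, before any bond has started to change. Take this reaction as drawn: `COc1cccc(/[CH:5]=[CH:9]/[CH2:2][SiH2:1]C)c1>>COc1cccc([C@H:5]([CH:9]=[CH2:2])[SiH2:1]C)c1`. What is the molecule on the left? It is a neutral chain of three carbons, C5, C9 and C2, with a benzene ring on C5 and a silyl group on C2. C5 and C9 share a double bond, drawn trans, and each of them carries one hydrogen. C2 is a methylene carbon, joined by single bonds to C9 and to Si1. Si1 bears two hydrogens and a methyl group. And the molecule on the right? It holds the same atoms and is again neutral. Now Si1 sits on C5, and C2 is a methylene end, doubly bonded to C9. As drawn, from left to right, this step is a 1,3-silyl shift of an allylsilane.

Now go through the bonds one at a time. Which of them must change? Si1-C5 forms. Si1-C2 breaks. That makes one bond made and one bond lost at silicon, and the silicon has its two hydrogens and its methyl group on both sides of the arrow. What happens between the carbons? C2-C9 rises to a double bond, and C9-C5 drops to a single bond.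

What does this step carry at and next to its reacting atoms? Start with C5, which bears the benzene ring and one hydrogen on both sides of the arrow. Look around that ring and you find a methoxy group, meta to the chain: one ring carbon stands between the carbon that holds the oxygen and the carbon that holds C5. C9 has one hydrogen and no other group, left and right. C2 has two hydrogens, left and right. On the right, C5 holds four different groups: the ring, the hydrogen, Si1 and C9. So C5 is a stereocentre there, drawn as one of its two mirror forms. The silyl group on the right is the same silyl group as on the left, now at the other end of the three-carbon chain.

Energies are electronic, at B3LYP-D3(BJ)/def2-SVP in the gas phase, counted from the minimum at the reactant end of the path; how far a bond has come means the share made of its change in Wiberg bond order between the path's two ends. 46.8 kcal/mol up to the saddle point, +5.2 kcal/mol from end to end of the path. The saddle point in numbers: Si1-C5 2.36 Å (bond order 0.24) and Si1-C2 2.43 Å (bond order 0.21). 53%: so far, on the mean, the two forming and breaking bonds have come at the saddle point; over 181 steps of the class, computed alike, the median is 51%, and the middle eight tenths run from 49% to 53%: this step lies at the upper edge of that span, within a point of its end. Cut in two at their median reaction energy, +4.2 kcal/mol, these steps part so: the less uphill half has its saddle points at a median of 51%, the other half at 53%: in this class the bonds have come less far at the saddle points of the less uphill steps; this step is of the more uphill half. The 167 classes computed alike, cut in three by their median reaction energies: in the most downhill third (-107.9 kcal/mol to -35.0 kcal/mol) the classes' saddle points lie at a median of 26%, in the middle third at 39%, in the third at the uphill end (-7.8 kcal/mol to +38.4 kcal/mol) at 51%; this step's class, at +4.2 kcal/mol, is of the last third; for related steps textbooks know this direction, the more downhill the earlier the saddle point, as the Hammond postulate. Over the steps of this step's class the bond in Si1-C5's place is the further along at the saddle point in 0 of every 100, the one in Si1-C2's place in 98; in 2 the two are level or no call can be made; in this step Si1-C2 is the further along. On a next step of this step's class allow for 2 points to either side of the class's median: eight of ten or more of its steps lie within that; less far the less uphill that next step is.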